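Begin with what the forecaster had in front of it: the structures, the bonds that change, the level, the medium and the question asked. It had no number of the calculation. Here is the drawing it worked from, and you should read it the same way: `C[C:7](C)=[C:4]=O.FC(F)[C:3]#[CH:8]>>C[C:7]1(C)[C:4](=O)[C:3](C(F)F)=[CH:8]1`.

As drawn, from left to right, this step is a [2+2] cycloaddition of a ketene with an alkyne to a cyclobutenone.

Partner A is `C[C:7](C)=[C:4]=O`, which bears C4 and C7, and partner B is `[CH:8]#[C:3]C(F)F`, which bears C3 and C8.

Go through the labels with me. C4 is the ketene carbon that carries the oxygen, and C7 is its neighbour with the two methyl groups. C3 carries the difluoromethyl group, and C8 is the alkyne end with the hydrogen. Two bonds form, C7-C8 and C4-C3. The product holds a four-membered ring.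

What can you say from this alone, with no computer at hand? The forecaster reasoned that C4 would be the electrophilic site of the ketene. It expected the alkyne to meet that carbon and the C4-C3 bond to run ahead. It expected C7-C8 to be only beginning to form at that point. The forecaster thought the difluoromethyl group would make the alkyne a poorer nucleophile toward C4, and it reasoned that this would push the barrier up. It reasoned that an alkyne would react less readily than an alkene because its pi bonds would be stronger. The forecaster guessed a barrier, a leading C4-C3 distance and a trailing C7-C8 distance. It expected the transition state to be central on the reaction coordinate.

Now open the calculation and take these items one at a time. What do you find at the top of the path? The calculation locates a saddle point with a single imaginary frequency of 248i cm-1.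

Take the bond to the oxygen-bearing carbon: the optimised structure has C4-C3 at 1.73 Å at the transition state. The forecast of 1.85 Å for C4-C3 came out 0.12 Å too long, which counts as a hit.

Turn to the other new bond, and the saddle point shows C7-C8 at 2.91 Å. The forecast of 2.45 Å for C7-C8 came out 0.46 Å too short.

Where do these two bonds finish? The path closes with C4-C3 at 1.50 Å at the product end of the path and C7-C8 at 1.54 Å.

Now turn from distance to bonding: the bond orders are of Wiberg's kind, in the IAO basis, at B3LYP-D3(BJ)/def2-SVP. On the new bonds the saddle point carries a bond order of 0.55 for C4-C3 at the transition state and a bond order of 0.19 for C7-C8. Put those on a scale from start to finish: C4-C3 has made 55% of its change in bond order, and C7-C8 has made 19% of its change in bond order. The two forming bonds have made 37% of their change in bond order on average.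

So what kind of transition state do you have here? The blind forecast that the transition state would be central does not hold: this is an early transition state.

Inside the partners, the saddle point has a bond order of 1.45 for C7-C4 at the transition state and a bond order of 2.31 for C3-C8. The calculation also reports a synchronicity of 0.52 at the transition state. And what moves in the imaginary mode? C4-C3 makes up 97% of the stretching of the two forming bonds in the imaginary mode, and C7-C8 makes up 3% of the stretching of the two forming bonds in the imaginary mode.

That leaves the energies, so you need the ground rules for them. Barriers are counted from the complex of the two partners; unless something else is named they are given in electronic energy, in the gas phase, at ωB97M-V/def2-TZVP//B3LYP-D3(BJ)/def2-SVP.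

What does it cost to bend the partners into shape? The electronic distortion energy of partner A at B3LYP-D3(BJ)/def2-SVP in the gas phase, 26.9 kcal/mol, is larger than that of partner B, 8.0 kcal/mol. Against that stands an electronic interaction energy of -13.9 kcal/mol between the two distorted partners at the transition state at B3LYP-D3(BJ)/def2-SVP in the gas phase.

Which pair of frontier orbitals lies closer? The gap from the HOMO of partner B to the LUMO of partner A at B3LYP-D3(BJ)/def2-SVP, 7.6 eV, is larger than the gap from the HOMO of partner A to the LUMO of partner B at B3LYP-D3(BJ)/def2-SVP, 5.8 eV.

How does the whole step come out? The two ends of the path are separated by a reaction energy in electronic energy between the minima at the two ends of the path at ωB97M-V/def2-TZVP//B3LYP-D3(BJ)/def2-SVP in the gas phase that comes to -42.9 kcal/mol.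

And the climb, the figure you have been waiting for? One way of counting it comes to a barrier of 21.1 kcal/mol in electronic energy above the separated molecules at B3LYP-D3(BJ)/def2-SVP in the gas phase.

The figure for this comparison is a barrier of 32.7 kcal/mol in electronic energy above the complex of the two partners at ωB97M-V/def2-TZVP//B3LYP-D3(BJ)/def2-SVP in the gas phase. The blind forecast of 30.0 kcal/mol for the barrier in electronic energy above the complex of the two partners at ωB97M-V/def2-TZVP//B3LYP-D3(BJ)/def2-SVP in the gas phase came out 2.7 kcal/mol too low.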